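`C[Se@@:3](=[O:5])[CH2:4][CH2:8]c1cccc(Cl)c1`

Start with what's on the reacting atoms: Se3 carries a methyl group, the oxygen O5 drawn double-bonded to it, and the methylene carbon C4; next along the chain, C8 carries H8, a second hydrogen and an aryl ring with a chlorine meta to the point of attachment. The reaction as drawn: `C[Se@@:3](=[O:5])[CH2:4][CH2:8]c1cccc(Cl)c1>>C[Se:3][OH:5].Clc1cccc([CH:8]=[CH2:4])c1`. The step drawn here, read from left to right, is a selenoxide syn elimination.

One molecule on the left, a selenoxide with a two-carbon chain between Se3 and the aryl ring, and Se3 is drawn as a stereocentre. Two molecules on the right. H8 passes from C8 to O5: the H8-C8 bond breaks and the H8-O5 bond forms. The C4-Se3 bond breaks in the same step, which takes the chain off selenium. C8-C4 rises to a double bond, leaving C4 as a terminal methylene and C8 with the aryl ring and one hydrogen. On the selenium product, O5 is singly bonded to Se3 and carries the former H8, and Se3 has just two neighbours, the methyl carbon and O5, with no stereocentre drawn.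

Nothing was optimised in a solvent model: the gas-phase geometries are kept, and the energy in such a model is computed on them as they are; each barrier stands above the reactant at its lowest located minimum; one level serves throughout, B3LYP-D3(BJ)/def2-SVP, and the energies are electronic. The barrier of this step is 18.3 kcal/mol in the gas phase, 19.5 kcal/mol in a conductor-like polarizable continuum model of acetonitrile; the shift with the change of medium is +1.2 kcal/mol. In the class as counted, 134 steps, the barrier shifts by a median of +2.1 kcal/mol, in eight of ten steps by +0.8 kcal/mol to +3.0 kcal/mol; this step belongs to those counted and lies within that span. If a further step of this class is in question, the barrier in the conductor-like model of acetonitrile is estimated as the one in the gas phase plus 2.1 kcal/mol; the margin that goes with the estimate is 1.3 kcal/mol, the span's greatest distance from the median; that margin is on the change of medium alone; with 1.3 kcal/mol of margin on 2.1 kcal/mol, eight cases of ten share the sign of the shift, while its size runs from +0.8 kcal/mol to +3.0 kcal/mol. Taking this step as the case, 18.3 kcal/mol plus 2.1 kcal/mol is 20.4 kcal/mol; computed in the conductor-like model of acetonitrile, the barrier is 19.5 kcal/mol, a distance of 0.9 kcal/mol, inside the margin; with nothing added the gap would be 1.2 kcal/mol.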